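Look first at the two alkenes as drawn, `C/[CH:3]=[CH:1]\OC(F)(F)F` with its trifluoromethoxy group and `C/[CH:3]=[CH:1]\C(F)(F)F` with its trifluoromethyl group. Both are cis alkenes with a methyl group on C3 and the varied group on C1. The trifluoromethoxy group joins C1 through oxygen, and the trifluoromethyl group joins it through carbon. The change therefore sits directly on an atom that gains a bond. The partner in both reactions is `[CH2-:9][N+:4]#[C:6]CC`, with a methylene end, C9, on the positive nitrogen N4 and an ethyl group on the nitrile carbon C6. For the trifluoromethoxy member the reaction as drawn is `CC[C:6]#[N+:4][CH2-:9].C/[CH:3]=[CH:1]\OC(F)(F)F>>CC[C:6]1=[N:4][CH2:9][C@H:3](C)[C@@H:1]1OC(F)(F)F`. C6-C1 forms, C9-C3 forms, C1-C3 drops to a single bond and N4-C6 drops to a double bond. The product is a five-membered ring with the varied group on the carbon next to the ring's carbon-nitrogen double bond. The trifluoromethyl member runs the same way, with the same labels.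

The forecaster reasoned that the trifluoromethyl group would pull density out of the double bond and lower the alkene's empty orbital. It expected the trifluoromethoxy group to withdraw as well, but its oxygen lone pair would give density back to the double bond. That donation was thought to raise the empty orbital again and to leave C3 the electron-rich carbon. Such a polarization would work against the attack of C9 on C3. The forecaster concluded that the trifluoromethyl member would have the lower barrier, and it guessed the size of the gap as well.

Now the energies: unless something else is named, barriers are counted from the separated molecules and given in electronic energy, in the gas phase, at ωB97M-V/def2-TZVP//B3LYP-D3(BJ)/def2-SVP. On the order of the two barriers, the blind forecast that the trifluoromethyl member would have the lower barrier holds: the barrier in electronic energy above the separated molecules at ωB97M-V/def2-TZVP//B3LYP-D3(BJ)/def2-SVP in the gas phase for the trifluoromethoxy member, 7.6 kcal/mol, is higher than that for the trifluoromethyl member, 2.0 kcal/mol. As for the size of the gap, the blind forecast of 2.5 kcal/mol for the gap by which the trifluoromethyl member would lie below the other, both barriers taken in electronic energy above the separated molecules at ωB97M-V/def2-TZVP//B3LYP-D3(BJ)/def2-SVP in the gas phase, came out 3.1 kcal/mol too small. Going from the trifluoromethyl group to the trifluoromethoxy group on C1, the barrier in electronic energy above the separated molecules at ωB97M-V/def2-TZVP//B3LYP-D3(BJ)/def2-SVP in the gas phase of the trifluoromethoxy member lies 5.6 kcal/mol above that of the trifluoromethyl member.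

Next come the two transition states, and here by bond order is meant the Wiberg bond order in the IAO basis, at B3LYP-D3(BJ)/def2-SVP. The varied group stands on C1. At that carbon, does C6-C1 run ahead of C9-C3 in either member? At the transition state of the trifluoromethoxy member, C6-C1 and C9-C3 are about equally far along, and at the transition state of the trifluoromethyl member, C9-C3 and C6-C1 are about equally far along. Setting the members side by side, the two members are about the same in the mean share of their change in bond order that the two forming bonds have made, the share of its change in bond order that C6-C1 has made and the share of its change in bond order that C9-C3 has made, all at the transition state. On how evenly the two bonds change, the synchronicity at the transition state of the trifluoromethoxy member, 0.98, is larger than that at the transition state of the trifluoromethyl member, 0.92. Along the path from the separate molecules to the ring, the transition state is early in both members.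

The step ends at the rings `CCC1=NC[C@H](C)[C@@H]1OC(F)(F)F` and `CCC1=NC[C@H](C)[C@@H]1C(F)(F)F`. For these two end points, the reaction energy in electronic energy between the separate, relaxed molecules of the two sides at ωB97M-V/def2-TZVP//B3LYP-D3(BJ)/def2-SVP in the gas phase for the trifluoromethyl member, -79.3 kcal/mol, is lower than that for the trifluoromethoxy member, -77.8 kcal/mol. For a second look at the two barriers, the barrier in electronic energy above the separated molecules at B3LYP-D3(BJ)/def2-SVP in the gas phase for the trifluoromethoxy member, 4.7 kcal/mol, is higher than that for the trifluoromethyl member, -1.9 kcal/mol.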